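Which bonds change in `[CH2:8]=[S+:1][O-:5].C[C:9](C)=[CH:4]C(F)F>>C[C:9]1(C)[CH2:8][S:1][O:5][C@H:4]1C(F)F`, and what do the count of molecules and the class of the step say of its outcome?

The ring in which the bonds change is the five-membered ring of the product, made up of C9, C8, S1, O5 and C4. As drawn, from left to right, this step is a 1,3-dipolar cycloaddition of a sulfine (a thiocarbonyl oxide) to an alkene. The left side holds two molecules. The sulfine `[CH2:8]=[S+:1][O-:5]` is a chain of three heavy atoms: C8 is a methylene end with two hydrogens, double-bonded to S1, which bears the formal positive charge, and O5 at the far end bears the formal negative charge. The alkene `C[C:9](C)=[CH:4]C(F)F` has its double bond between C9 and C4. The right side holds one neutral molecule, the ring `C[C:9]1(C)[CH2:8][S:1][O:5][C@H:4]1C(F)F`. Two bonds form: C8-C9 joins the methylene end of the sulfine to one alkene carbon, and O5-C4 joins the oxygen to the other. C8-S1 drops to a single bond, C9-C4 drops to a single bond, and both formal charges are gone from the drawing. No bond breaks as drawn. C9 carries two methyl groups, and in the product it is a carbon with four carbon neighbours. C4 carries the difluoromethyl group and one hydrogen, and the product drawing gives it as a stereocentre with a specified configuration.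

A reaction energy here is the product side's energy less the reactant side's, taken between the separate, relaxed molecules of the two sides; a single level serves throughout, B3LYP-D3(BJ)/def2-SVP in the gas phase, for geometries and harmonic frequencies too; the class is one in which two molecules become one; each species counts as an ideal gas at 1 atm, 298.15 K. In electronic energy the reaction energy is -45.4 kcal/mol, in free energy -25.7 kcal/mol: this step's correction comes to +19.7 kcal/mol. Two molecules end as one, so free motion has turned into vibration: the entropy term alone comes to +15.9 kcal/mol; zero-point energy and thermal enthalpy make up the other +3.8 kcal/mol of the correction. Leaving the class aside and counting all 22,021 computed steps in which two molecules become one, none larger than 28 non-hydrogen atoms, around a median of +18.1 kcal/mol, four in five of the corrections lie from +16.1 kcal/mol to +19.7 kcal/mol; so a step of no known class is estimated by its electronic reaction energy plus 18.1 kcal/mol, with 2.0 kcal/mol as the margin. The margin is too narrow for some kinds of joining, though, whose correction is only about 15 kcal/mol. For the 512 steps counted in this class alone the correction has a median of +18.6 kcal/mol and spans +17.7 kcal/mol to +19.7 kcal/mol in four cases of five; this step lies at the upper end of that range. The reaction energy in free energy of a further step of this class is estimated by its electronic reaction energy plus 18.6 kcal/mol, the margin being 1.1 kcal/mol, as far as that range reaches from the median; what the margin covers is the correction's spread, not the error of a reaction energy. For this step the count of molecules alone leads to -27.3 kcal/mol, the calculation to -25.7 kcal/mol: a gap of 1.6 kcal/mol, inside the count's margin of 2.0 kcal/mol. By the class's rule the estimate is -45.4 kcal/mol plus 18.6 kcal/mol, or -26.8 kcal/mol: a gap of 1.1 kcal/mol to the computed -25.7 kcal/mol, inside that rule's margin of 1.1 kcal/mol; of the two the class's rule lands nearer. The def2-SVP basis is too small for the bonds of oxidised sulfur. On the same geometries the more reliable ωB97M-V/def2-TZVP gives this step an electronic reaction energy of -34.5 kcal/mol.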